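Ethene and a small imine with a hydroperoxy group on its central carbon stand on the left of the drawing: `C=[CH2:4].[H]/N=[C:2](\C)[O:9]O>>[H]/N=[C:2](\C)[CH:4]=C.O[OH:9]`. This step is classed by the bonds that change in it: a carbon-carbon bond forms, a hydrogen-oxygen bond forms, a carbon-hydrogen bond breaks and a carbon-oxygen bond breaks; the other members are steps that start from two molecules, taken from a public data set and computed anew, that share this pattern. Of a structure only the changing bonds, and which of them have an atom in common, decide on membership; 10 non-hydrogen atoms is the largest member's size.

In ethene, C4 carries H4, a second hydrogen and a double bond to the methylene end. The other molecule is built round C2, which bears three groups: a methyl group, an imine nitrogen joined by a double bond and carrying one hydrogen, and O9. C2 has no hydrogen of its own. O9 is the inner oxygen of the hydroperoxy group: it is bonded to C2 on one side and to a second oxygen on the other, and that second oxygen ends in a hydrogen. O9 itself carries no hydrogen as drawn.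

In this step C2-O9 breaks and C4-H4 breaks. C2-C4 forms and O9-H4 forms. At the saddle point, C2, C4, H4 and O9 form a ring of four atoms. One product is `[H]/N=[C:2](\C)[CH:4]=C`, where C2 now bears a vinyl group, attached through C4, in the position the hydroperoxy group held. The other product is hydrogen peroxide, `O[OH:9]`, where O9 now bears the former H4.

Both barriers count from the separated molecules, at B3LYP-D3(BJ)/def2-SVP in the gas phase, with geometries and harmonic frequencies of that level; in this class two molecules meet at the saddle point. Zero-point energy is what a molecule's vibrations keep at absolute zero; a barrier takes in its change from starting point to saddle point. This step's barrier goes from 75.5 kcal/mol in electronic energy to 72.5 kcal/mol with zero-point energy: by -3.0 kcal/mol. The class is counted over 71 steps: their median correction is -3.0 kcal/mol, and four in five of them fall between -4.0 kcal/mol and -2.1 kcal/mol; the step told here lies inside that range. With only the electronic barrier of a further step in hand: take off 3.0 kcal/mol, keep 1.0 kcal/mol as margin; at least four of five counted steps lay inside. 75.5 kcal/mol less 3.0 kcal/mol leaves 72.5 kcal/mol; computed: 72.5 kcal/mol; the gap, 0.0 kcal/mol, lies inside the margin. B3LYP-D3(BJ)/def2-SVP puts this step's electronic barrier too low: on the same geometries ωB97M-V/def2-TZVP gives 82.5 kcal/mol.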